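`[H]/N=[C:1](/NN)[C:8](=[O:7])[NH:9]C>>[O+:7]#[C-:8].[H]/N=[C:1](/NN)[NH:9]C`

Of the bond between the amidine carbon and the carbonyl carbon, the bond between the carbonyl carbon and the amide nitrogen, and the new bond from that nitrogen to the amidine carbon, which has come furthest at the transition state?

The reactant `[H]/N=[C:1](/NN)[C:8](=[O:7])[NH:9]C` is an amidine carbon bearing an imine nitrogen, a hydrazine group and a methylamide group. The products are carbon monoxide, `[O+:7]#[C-:8]`, and the guanidine `[H]/N=[C:1](/NN)[NH:9]C`. N9-C1 forms; C8-C1 breaks and N9-C8 breaks.

For the carbon monoxide and the guanidine, the product end of the path is one complex in which the product molecules lie side by side.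

The Wiberg bond orders (IAO basis, at B3LYP-D3(BJ)/def2-SVP) of the bonds that change, each at the reactant end of the path, at the transition state and at the product end: N9-C1 0.01, 0.65, 1.12; C8-C1 0.91, 0.76, 0.00; N9-C8 1.25, 0.59, 0.00; C8-O7 1.67, 2.04, 2.50.

N9 is the amide nitrogen that bears the methyl group, C1 is the amidine carbon, and C8 is the carbonyl carbon between them. In the calculation, among the bonds that form or break the one furthest along at the transition state is N9-C1, which forms, at 58% of its change in bond order; the one least far along is C8-C1, which breaks, at 16%.

A synchronicity of 1 would mean that the bonds that form or break (N9-C1, C8-C1 and N9-C8) have all gone through the same share of their change in bond order at the transition state; it is 0.69, and the bonds that only change their order are not counted in it.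

Again reactant end, transition state, product end of the path: the labelled atoms' IAO charges, at B3LYP-D3(BJ)/def2-SVP, in e: O7 -0.49, -0.28, -0.18; C8 0.38, 0.31, 0.17; C1 0.20, 0.30, 0.33; N9 -0.31, -0.31, -0.36.

O7 is the carbonyl oxygen, bonded to C8 alone. By the computed charges, on the way to the transition state O7 has become more positive by 0.21 e: the largest such shift among the labelled atoms. O7 sits next to C8-C1, at its C8 end, and lies one atom away from N9-C1.

Of the whole shift in charge on the labelled atoms about half lies before the transition state.

For the departure of the carbonyl group from between C1 and N9 the calculation gives a barrier in electronic energy above the minimum at the reactant end of the path at ωB97M-V/def2-TZVP//B3LYP-D3(BJ)/def2-SVP in the gas phase that comes to 84.2 kcal/mol.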